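A: In `C[Si:2](C)(C)[CH2:7][C:6](c1ccc(Cl)cc1)=[O:5]>>C[Si:2](C)(C)[O:5][C:6](c1ccc(Cl)cc1)=[CH2:7]`, the bond to make is Si2-O5 and the bond to break is Si2-C7.

B: Which atoms lie between those two bonds?

A: Start with the left side. Si2 carries three methyl groups and C7, the methylene carbon. C7 is joined to C6, the carbonyl carbon, and C6 holds O5 by a double bond and carries the chlorophenyl ring.

B: So in the reactant silicon is bonded to carbon, and O5 has no bond to silicon.

A: Right. O5 is bonded to C6 alone. On the right side, Si2 still carries its three methyl groups, and its fourth bond goes to O5.

B: What becomes of the carbon frame?

A: C7-C6 rises to a double bond and C6-O5 drops to a single bond. The ketone has become a silyl enol ether, and C7 is now a terminal methylene carbon.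

B: Does any other atom change partners?

A: The three methyl groups stay on Si2, the chlorine stays on the ring, and the ring stays on C6. C7 carries two hydrogens on both sides of the arrow, so no carbon-hydrogen bond is made or broken.

B: And the relation between the two ends?

A: They are isomers: the same atoms, with new connections. C7 and O5 are both bonded to C6, so silicon passes between two neighbours of the same carbon.

B: Does either structure carry a formal charge?

A: Both are neutral as drawn.

B: How high is the barrier to that transfer?

A: No structure was relaxed in a solvent: each number there rests on single points at the gas-phase geometries and is set against the gas phase; energies are electronic, at B3LYP-D3(BJ)/def2-SVP, the barrier counted from the minimum at the reactant end of the path; 0.5 kcal/mol or less counts as about the same.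

A: The calculation gives the transfer of Si2 from C7 to O5 a barrier of 33.7 kcal/mol in the gas phase.

A: With the conductor-like model, acetonitrile raises the barrier by 1.7 kcal/mol; toluene raises it by 0.9 kcal/mol.

A: With SMD, acetonitrile raises the barrier by 1.4 kcal/mol; toluene raises it by 0.6 kcal/mol.

A: For each solvent the two continuum models, the conductor-like one and SMD, give barriers within 0.5 kcal/mol of each other.

B: The charges are IAO charges.

A: The labelled atoms are the silicon Si2, the oxygen O5, the carbonyl carbon C6 and the methylene carbon C7; Si2-O5 forms, Si2-C7 breaks, C7-C6 rises to a double bond and C6-O5 drops to a single bond.

B: At the transition state the labelled atoms bear about as much charge, signs aside, as at the reactant end of the path.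

A: Of every 100 steps computed alike whose labelled atoms bear about as much charge, signs aside, at the transition state, acetonitrile in the conductor-like model lowers the barrier in 51, leaves it about the same in 33 and raises it in 16: this step is one of the 16 with the higher barrier; in SMD acetonitrile raises this step's barrier.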